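`O=[N+]([O-])c1cccc([C:5](/[CH:3]=[CH:7]\[CH:1]=[CH2:8])=[O:6])c1`

On the carbonyl carbon C5 of `O=[N+]([O-])c1cccc([C:5](/[CH:3]=[CH:7]\[CH:1]=[CH2:8])=[O:6])c1` sit the oxygen O6, a phenyl ring bearing a nitro group meta to C5, and the chain carbon C3. Next to C3 stands C7, then C1, and the chain ends in the methylene carbon C8. C3, C7 and C1 each carry one hydrogen, and C8 carries two.

What links these atoms? Three double bonds alternate with two single bonds along the stretch O6, C5, C3, C7, C1, C8: the double bonds are C5-O6, C7-C3 and C8-C1. The C7-C3 double bond is drawn cis, with C5 and C1 on the same side of it. The two ends of the stretch are O6 and C8, and in the open chain they share no bond.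

What does the reaction make of this stretch? The reaction as drawn is `O=[N+]([O-])c1cccc([C:5](/[CH:3]=[CH:7]\[CH:1]=[CH2:8])=[O:6])c1>>O=[N+]([O-])c1cccc([C:5]2=[CH:3][CH:7]=[CH:1][CH2:8][O:6]2)c1`. On the right, O6 and C8 are joined: C8-O6 forms and a ring closes. Going round the new ring from O6, one meets C5, C3, C7, C1, C8 and then O6 again, so the ring of the product holds six atoms, five carbons and one oxygen.

What becomes of the double bonds? C5-O6 drops to a single bond, C7-C3 drops to a single bond, and C8-C1 drops to a single bond. C3-C5 rises to a double bond, and C1-C7 rises to a double bond. The stretch thus holds three double bonds in the open chain and two in the ring. Every carbon keeps its hydrogens, and nothing enters or leaves, so reactant and product are isomers. None of the bonds of the phenyl ring or the nitro group changes.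

How high is the saddle point between the open chain and the ring?

Each number in a solvent rests on single points at the gas-phase geometries, in electronic energy at B3LYP-D3(BJ)/def2-SVP, and is set against the gas phase; the barrier is counted from the minimum at the reactant end of the path; up to 0.5 kcal/mol counts as about the same. For this ring closure the calculation finds a barrier of 16.7 kcal/mol in the gas phase.

The conductor-like model raises the barrier by 0.4 kcal/mol in acetonitrile and raises it by 0.2 kcal/mol in toluene: both count as about the same as in the gas phase. SMD lowers the barrier by 0.1 kcal/mol in acetonitrile and lowers it by 0.3 kcal/mol in toluene: both count as about the same as in the gas phase. The conductor-like model and SMD lie within 0.5 kcal/mol of each other in the barrier, for each solvent.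

The charges are IAO charges. The labelled atoms are the carbonyl carbon C5, its oxygen O6, the chain carbons C3, C7 and C1, and the methylene carbon C8; at them C8-O6 forms, C1-C7 rises to a double bond, C3-C5 rises to a double bond, C8-C1 drops to a single bond, C7-C3 drops to a single bond, and C5-O6 drops to a single bond. At the transition state the labelled atoms bear about as much charge, signs aside, as at the reactant end of the path. Of every 100 steps computed alike whose labelled atoms bear about as much charge, signs aside, at the transition state, acetonitrile in the conductor-like model lowers the barrier in 54, leaves it about the same in 33 and raises it in 13: this step is one of the 33 with about the same barrier; in SMD acetonitrile leaves this step's barrier about the same.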